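What could the forecaster see, and what stayed hidden from it? It saw the two structures, the bonds that change, the level and the medium; it saw no number of the calculation.

The step as drawn is `O=C(C(F)(F)F)/[C:5](=[CH:4]\COC[CH:3]=[CH2:9])[CH:8]=[CH2:6]>>O=C(C(F)(F)F)[C:5]1=[CH:8][CH2:6][CH2:9][C@H:3]2COC[C@H:4]21`.

What can be read off that drawing? In the reactant, C4 and C5 share a double bond, C8 and C6 share another, and C5-C8 joins the two as a single bond. C5 carries the trifluoroacetyl group. C3 and C9 form a terminal double bond, and a chain of methylene, oxygen and methylene ties C3 to C4. In the product, C4-C3 and C6-C9 are new bonds. C5-C8 rises to a double bond, while C4-C5, C8-C6 and C3-C9 each drop to a single bond. The product holds a six-membered carbon ring fused to a five-membered ring that contains the oxygen.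

The step drawn here, read from left to right, is an intramolecular Diels-Alder reaction.

What had to be judged from that alone? The height of the barrier comes up at once. The forecaster judged the alkene to be unactivated. It reasoned that the trifluoroacetyl group on C5 should give only slight electronic help. It expected the tether and the pull of the carbonyl group to bring the barrier down a little.

Then came the lengths of the two forming bonds. The forecaster reasoned that the tether should pull C4 and C3 close. It expected C4-C3 to be the shorter forming bond. It expected C6-C9 to be the longer one since the ring would have to fold around the tether. The look of the saddle point remained. The forecaster judged that both distances would be short of contact and still distant from a full bond. It concluded that the transition state would sit centrally between reactant and product.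

Now to the calculation, and to what each question needs. An energy needs its terms named in advance: the level is ωB97M-V/def2-TZVP//B3LYP-D3(BJ)/def2-SVP in the gas phase, the energies are given in electronic energy and a barrier is counted from the reactant at its lowest located minimum, unless something else is named. How high is the barrier, and does the answer depend on the method? One set of structures, the saddle point and the minima on both sides as optimised at B3LYP-D3(BJ)/def2-SVP, gives a barrier in electronic energy above the reactant at its lowest located minimum in the gas phase of 20.4 kcal/mol at B3LYP-D3(BJ)/def2-SVP, 21.3 kcal/mol at B3LYP-D3(BJ)/def2-TZVP, 24.7 kcal/mol at M06-2X/def2-TZVP, 18.2 kcal/mol at PBE0-D3(BJ)/def2-SVP and 25.4 kcal/mol at ωB97M-V/def2-TZVP. The blind forecast of 24.0 kcal/mol for the barrier in electronic energy above the reactant at its lowest located minimum at ωB97M-V/def2-TZVP//B3LYP-D3(BJ)/def2-SVP in the gas phase lies 1.4 kcal/mol under the calculated value and counts as a hit. How much does the whole step release? The balance comes to a -45.2 kcal/mol reaction energy in electronic energy between the reactant and the product, each at its lowest located minimum at ωB97M-V/def2-TZVP//B3LYP-D3(BJ)/def2-SVP in the gas phase.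

Which geometry belongs to that barrier? The saddle point has a cis ring fusion. The next thing to know is the distance at each forming bond. The path ends with C4-C3 at 1.56 Å at the product end of the path and passes its saddle point with C4-C3 at 2.22 Å at the transition state. The forecast of 2.15 Å for C4-C3 is 0.07 Å shorter than the calculated value and counts as a hit. The second distance needs the same pair of values. This bond shows C6-C9 at 1.54 Å at the product end of the path and C6-C9 at 2.35 Å at the transition state. The forecast of 2.35 Å for C6-C9 is exactly the calculated value and counts as a hit. Set side by side, C4-C3 at the transition state, 2.22 Å, is shorter than C6-C9, 2.35 Å.

Can distances alone tell how far the bonds have come? A second measure helps: by bond order is meant the Wiberg bond order in the IAO basis, by charge the IAO charge, at B3LYP-D3(BJ)/def2-SVP. How many stages does the path have? Along the path the bonds change in one stage. For the forming bonds, C4-C3 has covered 33% of the way to its product bond order at the transition state, and C6-C9 has covered 31% of the way to its product bond order. On average the two forming bonds stand at 32% of their change in bond order. The pair shows a synchronicity of 0.96 at the transition state. And the bonds that the drawing gives as double in the reactant? The saddle point has a C4-C5 bond order of 1.41 at the transition state, a C8-C6 bond order of 1.58 and a C3-C9 bond order of 1.55. The central link of the four-carbon unit shows a C5-C8 bond order of 1.28. Where on the path does the saddle point lie? The blind forecast that the transition state would be central does not hold: the saddle point is early.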